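The question: in the reaction `C/[N:3]=[CH:7]/O.C=[N:1][CH:6](C)C>>C=[N:1][CH:7](O)[N:3](C)[CH:6](C)C`, how high is the barrier, where on the path does the transition state lie, and do the bonds change together or one after the other?

The answer begins at the reactant end, with the two molecules as drawn. In `C/[N:3]=[CH:7]/O`, N3 carries a methyl group and is joined by a double bond to C7, and C7 carries a hydroxyl group and a hydrogen. In `C=[N:1][CH:6](C)C`, N1 is joined by a double bond to a methylene end and by a single bond to C6, and C6 carries two methyl groups and a hydrogen. The product `C=[N:1][CH:7](O)[N:3](C)[CH:6](C)C` has a different connectivity. There C7 is bonded to N1, N3 and the hydroxyl group, N3 carries the methyl group and C6, and N1 has kept its methylene end.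

Reading the two sides against each other gives the list of changes. N1-C7 is a new bond and C6-N3 is a new bond, C6-N1 breaks, and C7-N3 drops to a single bond. The group on C6 thus passes from N1 to N3, and C7 gains N1 as a neighbour. In the calculation, the reacting atoms N1, C7, N3 and C6 form a ring of four atoms at the transition state.

Now the path can be followed. Throughout, the level is B3LYP-D3(BJ)/def2-SVP in the gas phase and the energies are given in electronic energy, unless something else is named; a barrier is counted from the complex of the two partners. The bond orders are of Wiberg's kind, in the IAO basis.

On the climb, the atoms to watch are N1, C7 and C6, with N3 as the partner that C6 is bound for. 25% into the stretch of the path in which the bonds change, the electronic energy at B3LYP-D3(BJ)/def2-SVP in the gas phase stands at 42.4 kcal/mol above the complex of the two partners; N1-C7 is 1.70 Å long (bond order 0.59), C6-N3 is 2.76 Å long (0.01), C6-N1 is 1.50 Å long (0.94).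

The next thing to look at is the top of the climb. How high does it stand? The path's barrier comes out as a 76.8 kcal/mol barrier in electronic energy above the complex of the two partners at B3LYP-D3(BJ)/def2-SVP in the gas phase. Beside it stands an 82.5 kcal/mol barrier in electronic energy above the complex of the two partners at ωB97M-V/def2-TZVP//B3LYP-D3(BJ)/def2-SVP in the gas phase.

Where does this transition state lie? The transition state lies at 63% of the stretch of the path in which the bonds change, and judged by how far the bond changes have come, the transition state is late.

Do the bonds change together or one after the other? Along the path C6-N3 lags behind N1-C7, and along the path C6-N1 lags behind N1-C7. The place of each change on the path can be given bond by bond: N1-C7 is half changed at 21% of the stretch of the path in which the bonds change, C6-N1 is half changed at 59% of that stretch, and C6-N3 is half changed at 71% of that stretch.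

Does the path break into separate stages? The path has a single stage.

Beyond the transition state, the atoms to look at are C6, N1 and N3. 99% into the stretch of the path in which the bonds change, the electronic energy at B3LYP-D3(BJ)/def2-SVP in the gas phase stands at 28.5 kcal/mol above the complex of the two partners; N1-C7 is 1.44 Å long (bond order 0.97), C6-N3 is 1.78 Å long (0.85), C6-N1 is 2.46 Å long (0.03).

The point at 99% of that stretch is not the path's end: its energy stands 31.1 kcal/mol above the minimum at the product end of the path. The calculation finds a reaction energy in electronic energy between the minima at the two ends of the path at B3LYP-D3(BJ)/def2-SVP in the gas phase that comes to -2.6 kcal/mol.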